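On the left stands `Cc1ccc([C:4]#[N+:3][N-:8]C)cc1`. Its C4 carries a benzene ring with a methyl group in the para position, and C4 is bonded to N3, which bears the positive formal charge. N3 is bonded to N8, which bears the negative formal charge and a methyl group. The partner is `CS(=O)(=O)[C:1]#[N:6]`: C1 carries a methylsulfonyl group, and N6 stands at the other end of the triple bond with nothing else attached. Which atoms of the two molecules meet?

The drawn reaction settles that: `Cc1ccc([C:4]#[N+:3][N-:8]C)cc1.CS(=O)(=O)[C:1]#[N:6]>>Cc1ccc(-[c:4]2[n:3][n:8](C)[c:1](S(C)(=O)=O)[n:6]2)cc1`. Two bonds form, C4-N6 and N8-C1, so C4, N3, N8, C1 and N6 end up in one ring. The product carries a five-membered ring. The benzene ring stays on C4, the methylsulfonyl group stays on C1 and the methyl group stays on N8. As drawn, from left to right, this step is a 1,3-dipolar cycloaddition of a nitrile imine to a cyano group.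

Where was this path located? The saddle point and the minima on both sides were optimised at B3LYP-D3(BJ)/def2-SVP in the gas phase, and every other level in this text is a single point on those geometries. That leaves three questions open. How high is the barrier at each level? What reaction energy does each level give? How far does each single point stand from the geometry's own level?

The barrier comes first, at the geometry's own level. What follows is electronic energy at B3LYP-D3(BJ)/def2-SVP in the gas phase, with each barrier counted from the complex of the two partners, wherever nothing else is named. For this saddle point the calculation finds a 2.0 kcal/mol barrier in electronic energy above the complex of the two partners at B3LYP-D3(BJ)/def2-SVP in the gas phase.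

What do the single points give for the same saddle point? The first of them yields a 0.8 kcal/mol barrier in electronic energy above the complex of the two partners at B3LYP-D3(BJ)/6-31G(d)//B3LYP-D3(BJ)/def2-SVP in the gas phase. The second yields a 1.4 kcal/mol barrier in electronic energy above the complex of the two partners at PBE0-D3(BJ)/def2-SVP//B3LYP-D3(BJ)/def2-SVP in the gas phase. The third comes out at a 3.0 kcal/mol barrier in electronic energy above the complex of the two partners at M06-2X/6-311+G(d,p)//B3LYP-D3(BJ)/def2-SVP in the gas phase. The fourth comes out at a 4.2 kcal/mol barrier in electronic energy above the complex of the two partners at M06-2X/def2-TZVP//B3LYP-D3(BJ)/def2-SVP in the gas phase.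

What separates the two ends of the path, from the complex to the ring? The geometry's own level has a reaction energy that comes to -87.2 kcal/mol in electronic energy between the minima at the two ends of the path at B3LYP-D3(BJ)/def2-SVP in the gas phase. The first single point has a reaction energy that comes to -87.4 kcal/mol in electronic energy between the minima at the two ends of the path at B3LYP-D3(BJ)/6-31G(d)//B3LYP-D3(BJ)/def2-SVP in the gas phase. The second has a reaction energy that comes to -98.6 kcal/mol in electronic energy between the minima at the two ends of the path at PBE0-D3(BJ)/def2-SVP//B3LYP-D3(BJ)/def2-SVP in the gas phase. The third has a reaction energy that comes to -90.7 kcal/mol in electronic energy between the minima at the two ends of the path at M06-2X/6-311+G(d,p)//B3LYP-D3(BJ)/def2-SVP in the gas phase. The fourth has a reaction energy that comes to -88.9 kcal/mol in electronic energy between the minima at the two ends of the path at M06-2X/def2-TZVP//B3LYP-D3(BJ)/def2-SVP in the gas phase.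

That leaves the distance of each single point from the geometry's own barrier, taken in the same order. Set against B3LYP-D3(BJ)/def2-SVP, B3LYP-D3(BJ)/6-31G(d)//B3LYP-D3(BJ)/def2-SVP lowers the barrier, counted from the complex of the two partners, by 1.2 kcal/mol; both barriers are in electronic energy in the gas phase. Next, set against B3LYP-D3(BJ)/def2-SVP, PBE0-D3(BJ)/def2-SVP//B3LYP-D3(BJ)/def2-SVP moves the barrier, counted from the complex of the two partners, by 0.6 kcal/mol: the two values count as about the same; both barriers are in electronic energy in the gas phase. Then, set against B3LYP-D3(BJ)/def2-SVP, M06-2X/6-311+G(d,p)//B3LYP-D3(BJ)/def2-SVP moves the barrier, counted from the complex of the two partners, by 1.0 kcal/mol: the two values count as about the same; both barriers are in electronic energy in the gas phase. Finally, set against B3LYP-D3(BJ)/def2-SVP, M06-2X/def2-TZVP//B3LYP-D3(BJ)/def2-SVP raises the barrier, counted from the complex of the two partners, by 2.2 kcal/mol; both barriers are in electronic energy in the gas phase.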